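`CO[c:3]1o[cH:7][cH:4][cH:6]1.C[C:5](C(=O)C(F)(F)F)=[CH2:8]`

I start with the ring of six reacting atoms: C3, C6, C4, C7, C5, C8. Here is the step as drawn: `CO[c:3]1o[cH:7][cH:4][cH:6]1.C[C:5](C(=O)C(F)(F)F)=[CH2:8]>>CO[C@@:3]12O[C@@H:7]([CH:4]=[CH:6]1)[C@:5](C)(C(=O)C(F)(F)F)[CH2:8]2`. As drawn, from left to right, this step is a Diels-Alder reaction. Partner A is `CO[c:3]1[cH:6][cH:4][cH:7]o1`, which bears C3, C4, C6 and C7, and partner B is `[CH2:8]=[C:5](C)C(=O)C(F)(F)F`, which bears C5 and C8.

I read the structures next. C3 carries the methoxy group and the ring oxygen. C7 carries a hydrogen and that same ring oxygen. On partner B, C8 is a methylene end, while C5 carries a methyl group and the trifluoroacetyl group. The ends of each partner differ, and the drawing pairs them: C3 meets C8, and C7 meets C5.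

Two bonds form, C3-C8 and C7-C5. The ring oxygen ends up bridging C3 and C7. In the drawing, C3-C6 drops to a single bond, C4-C7 drops to a single bond, and C8-C5 drops to a single bond. C6-C4 rises to a double bond.

That leaves my questions. Do the two new bonds grow in step, or does one run ahead? Where between the two ends does the saddle point lie? How high is it, and where does the step finish?

A word on terms comes now: by bond order is meant the Wiberg bond order in the IAO basis, by charge the IAO charge, at B3LYP-D3(BJ)/def2-SVP.

I take the sequence. Along the path the bonds change in one stage, and along the path C3-C8 changes before C7-C5.

I move to the saddle point itself. The transition state is exo, with the trifluoroacetyl group as the reference group, and s-cis at the carbonyl group on C5. The optimised structure has C3-C8 at 1.92 Å and C7-C5 at 2.43 Å at the transition state. How far has each bond come? The bond order of C3-C8 at the transition state, 0.53, is larger than that of C7-C5, 0.25. C3-C8 has made 56% of its change in bond order at the transition state, and C7-C5 has made 28% of its change in bond order. On average the two forming bonds stand at 42% of their change in bond order, and the saddle point is central.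

What of the old ring bonds at this point? The calculation has C6-C4 with a bond order of 1.57 at the transition state, next to C3-C6 with a bond order of 1.16.

Which partner gives electrons? I compare the two orbital pairings across the partners. The gap from the HOMO of partner B to the LUMO of partner A at B3LYP-D3(BJ)/def2-SVP, 8.5 eV, is larger than the gap from the HOMO of partner A to the LUMO of partner B at B3LYP-D3(BJ)/def2-SVP, 3.0 eV. Does the methylene end show it in its charge? I set C8 with a charge of -0.21 e at the reactant end of the path beside C8 with a charge of -0.27 e at the transition state.

Now the height. Energies are given in electronic energy at ωB97M-V/def2-TZVP//B3LYP-D3(BJ)/def2-SVP in the gas phase and a barrier is counted from the separated molecules, unless something else is named. The calculation gives a barrier of 16.3 kcal/mol above the separated molecules, in electronic energy at ωB97M-V/def2-TZVP//B3LYP-D3(BJ)/def2-SVP in the gas phase. Where does the step finish? It closes with a -14.8 kcal/mol reaction energy between the separate, relaxed molecules of the two sides, in electronic energy at ωB97M-V/def2-TZVP//B3LYP-D3(BJ)/def2-SVP in the gas phase.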